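At the saddle point of this step, which of the changing bonds has come furthest? The step as drawn is `Fc1c(F)c(F)c(C[C:7]#[CH:4])c(F)c1F.Cl[B:2](Cl)[Cl:3]>>Fc1c(F)c(F)c(C/[C:7](=[CH:4]/[B:2](Cl)Cl)[Cl:3])c(F)c1F`. As drawn, from left to right, this step is a haloboration of an alkyne, boron and the halogen adding to one side over four centres. Partner A is `[CH:4]#[C:7]Cc1c(F)c(F)c(F)c(F)c1F`, which bears C4 and C7, and partner B is `Cl[B:2](Cl)[Cl:3]`, which bears B2 and Cl3. C4 is the terminal alkyne carbon and bears one hydrogen; C7 bears the methylene group that links the alkyne to a ring carrying five fluorine atoms. Two bonds have to form, C4-B2 and C7-Cl3, and one has to break, B2-Cl3, while C4-C7 is drawn triple on the left and double on the right. The drawing also fixes the placement: boron goes to C4 and chlorine to C7, so B2 and Cl3 end up on neighbouring carbons. Boron keeps its other two chlorine atoms. What is open: how long are these bonds at the transition state, how far has each changed, and which partner gives electrons to the other?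

The optimised saddle point, with a single imaginary frequency of 253i cm-1, has 1.67 Å for C4-B2 and 2.49 Å for C7-Cl3 and 1.95 Å for B2-Cl3 at the transition state. Reference distances are a B2-Cl3 distance of 1.75 Å at the reactant end of the path, a C4-B2 distance of 1.54 Å at the product end of the path and a C7-Cl3 distance of 1.74 Å.

How far has each bond come? The bond orders are of Wiberg's kind, in the IAO basis and the charges are IAO charges, at B3LYP-D3(BJ)/def2-SVP. C4-B2 has made 66% of its change in bond order at the transition state, and at the transition state, C4-B2 is further along than C7-Cl3. C4-B2 is further along than B2-Cl3 at the transition state. C7-Cl3 has made 21% of its change in bond order at the transition state, and B2-Cl3 has made 36% of its change in bond order. Between the two new bonds, the bond order of C7-Cl3 at the transition state, 0.22, is smaller than that of C4-B2, 0.71. The saddle point also has B2-Cl3 with a bond order of 0.79 at the transition state and C4-C7 with a bond order of 2.13. The transition state is central, and on average the three forming and breaking bonds stand at 41% of their change in bond order at the transition state.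

Which partner gives electrons? The gap from the HOMO of partner A to the LUMO of partner B at B3LYP-D3(BJ)/def2-SVP, 5.8 eV, is smaller than the gap from the HOMO of partner B to the LUMO of partner A at B3LYP-D3(BJ)/def2-SVP, 7.4 eV. In the charges, partner A has given up 0.36 e of charge at the transition state.

How high is the climb, and where does the step end? Unless something else is named, an energy here is a free energy (low modes after Grimme, 1 atm) at ωB97M-V/def2-TZVP on geometries from B3LYP-D3(BJ)/def2-SVP in the gas phase and a barrier is counted from the complex of the two partners. The calculation gives a barrier of 20.4 kcal/mol above the complex of the two partners, in free energy (low modes after Grimme, 1 atm) at ωB97M-V/def2-TZVP//B3LYP-D3(BJ)/def2-SVP in the gas phase. The path ends with a -11.7 kcal/mol reaction energy between the minima at the two ends of the path, in free energy (low modes after Grimme, 1 atm) at ωB97M-V/def2-TZVP//B3LYP-D3(BJ)/def2-SVP in the gas phase.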